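The ring of atoms in which the bonds change has four members at the saddle point, two atoms from each molecule of this reaction: `C[C:4](C)=[C:3]=O.N[CH:2]=[O:8]>>C[C:4]1(C)[C:3](=O)[O:8][CH:2]1N`.

What changes in this step is this: a carbon-carbon bond forms, a carbon-oxygen bond forms, a carbon-carbon double bond becomes a single bond and a carbon-oxygen double bond becomes a single bond; the class of this step holds steps that start from two molecules, taken from a public data set and computed anew, that share one pattern of such changes with it. The class takes in which changing bonds share an atom and leaves out all else in a structure; in size the members go up to 10 non-hydrogen atoms.

What are the two molecules? One is dimethylketene. Its C4 carries two methyl groups and a double bond to C3, and C3 stands between two double bonds, one to C4 and one to its own oxygen, with no further substituent. The other is formamide, whose C2 carries a hydrogen, an amino group and a double bond to O8.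

Which atoms become bonded? C4, the end of the ketene with the two methyl groups, meets C2, the carbon of formamide, and the C4-C2 bond forms. O8, the oxygen of formamide, meets C3, the central carbon of the ketene, and the C3-O8 bond forms.

What happens to the double bonds at these atoms? C4-C3 drops to a single bond. C2-O8 drops to a single bond.

What is new in the product? It is a four-membered lactone: C4 is now a saturated carbon with two methyl groups, C3 the lactone carbonyl carbon, C2 a saturated carbon with an amino group and a hydrogen, and O8 the ring oxygen.

Both barriers count from the separated molecules, at B3LYP-D3(BJ)/def2-SVP in the gas phase, with geometries and harmonic frequencies of that level; in this class two molecules meet at the saddle point. To the electronic barrier is added the change in zero-point energy, the energy that a molecule's vibrations keep even at absolute zero. This step's barrier goes from 20.9 kcal/mol in electronic energy to 22.6 kcal/mol with zero-point energy: by +1.7 kcal/mol. 181 steps of the class are counted: their median correction is +1.0 kcal/mol, and four of five run from +0.1 kcal/mol to +2.0 kcal/mol; this step's correction lies inside that range. The rule to carry over: electronic barrier plus 1.0 kcal/mol gives the barrier with zero-point energy, within 1.0 kcal/mol for at least four in five counted steps. On this step the rule predicts 21.9 kcal/mol, the calculation finds 22.6 kcal/mol, 0.7 kcal/mol away, inside the margin.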